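`C/[C:5](c1ccc([N+](=O)[O-])cc1)=[S+:1]\[O-:4].FC(F)(F)[C:7]#[CH:9]`

The bonds of this reaction change inside a ring of five atoms: C5, S1, O4, C7 and C9, read round in that order, with C9 joining back to C5. Three of these atoms come from `C/[C:5](c1ccc([N+](=O)[O-])cc1)=[S+:1]\[O-:4]`. There, C5 is double-bonded to S1, S1 carries a formal positive charge, and O4, bonded to S1 alone, carries a formal negative charge. C5 holds two groups besides S1: a methyl group and a phenyl ring with a nitro group para to the point of attachment. Across the carbon-sulfur double bond, the aryl ring stands trans to O4 and the methyl group stands cis to it. The nitro group lies outside the ring of five atoms.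

The other two atoms come from `FC(F)(F)[C:7]#[CH:9]`. C7 and C9 are the two ends of the triple bond; C7 carries the trifluoromethyl group and C9 carries the lone hydrogen.

Now the reaction itself. C5-C9 forms, tying the carbon with the methyl and aryl groups to the hydrogen-bearing end of the triple bond. O4-C7 forms, tying the oxygen to the carbon with the trifluoromethyl group. C5-S1 drops to a single bond, and C9-C7 drops to a double bond. S1 and O4 are drawn joined by a single bond on both sides of the arrow.

The product is `C[C@@:5]1(c2ccc([N+](=O)[O-])cc2)[S:1][O:4][C:7](C(F)(F)F)=[CH:9]1`, a five-membered ring with sulfur and oxygen as neighbours. C5 is a ring carbon with four different neighbours: S1, C9, the methyl group and the aryl ring. C7 holds O4 and the trifluoromethyl group, C9 holds its hydrogen, and these two carbons are the ring's double bond. The formal charges on S1 and O4 are gone as drawn.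

A card of this reaction's class is counted over 43 reactions that we have computed ourselves, each with a path that joins its two ends; each is, as drawn, a 1,3-dipolar cycloaddition of a sulfine (a thiocarbonyl oxide) to an alkyne; all of them are computed here along the path that bonds the substituted carbon of the alkyne to the oxygen end of the dipole, and vary in the group trans to the oxygen on the thiocarbonyl S-oxide's methyl-bearing carbon and in the group on the triple bond. The level is ωB97M-V/def2-TZVP//B3LYP-D3(BJ)/def2-SVP in the gas phase, the energies are electronic, and a barrier counts from the separated molecules. The card's median barrier is 21.2 kcal/mol, and eight of ten of its barriers lie between 18.5 kcal/mol and 23.8 kcal/mol. As an estimate for a member left out, the median of the others has a mean absolute error of 1.7 kcal/mol; for 60% of the members it lies within two kcal/mol. Left out in its turn, this reaction is given 21.3 kcal/mol. Computed for this reaction itself, the barrier is 20.0 kcal/mol. Among the card's barriers this one lies inside the span that holds eight of ten. The estimate came out 1.3 kcal/mol too high, a miss about as large as the card's mean error of 1.7 kcal/mol. At the saddle point, for C5-C9 the card's middle eight tenths run from 2.06 Å to 2.26 Å, the card's estimate is 2.11 Å, the calculated length 2.25 Å; for O4-C7 the card's middle eight tenths run from 2.08 Å to 2.44 Å, the card's estimate is 2.28 Å, the calculated length 2.09 Å. As judged by how far its bonds have changed, the saddle point is early.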